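Every bond stays in place on both sides of the step, and one drawing serves for start and end alike. Your question was a single line: how do the barriers of these three molecules rank? In each the step is the passage of two linked aromatic rings through a common plane. Read each drawing first, noting which neighbours flank the axis and which of them meet as the rings pass. All the numbers below come from a single source. Both geometries and energies rest on the neural network potential OrbMol v2.

Begin with compound P, `C1CCN(CC1)C1CCN(CC1)[CH2:4][c:5]1cn([n:8][c:1]1-[c:2]1[cH:7]ccc[c:3]1[CH3:6])-c1c(F)cc(F)cc1`. The axis C2-C1 joins a benzene ring to a pyrazole ring, and the other nitrogen of that pyrazole carries a difluorophenyl ring. From C4 the chain runs into a piperidine ring that holds a second piperidine ring. Around C2-C1 of compound P, C5 bears a methylene carbon, N8 is bare, C3 bears a methyl group and C7 bears a hydrogen. At the transition state C3 of compound P faces N8 and C7 faces C5. The angle between the two ring planes of compound P goes from about 60° in the form it leaves to 3° in the transition state and to about 45° in the form it reaches. Where C3 of compound P passes N8, the nearest approach is H6···N8 at 2.51 Å. A turn about C5-C4 of compound P comes with the motion.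

Next comes compound Q, `Cc1[c:12]([c:10]([n:13][nH]c1=O)-[c:11]1[c:9]([CH2:15]C)cc(NC(c2c3c(n(C4CCN(C(NC(C)(C)C)=O)CC4)n2)cccc3)=O)c[cH:14]1)C`. Here C11-C10 joins a benzene ring to a pyridazinone ring, and an amide on the far side of the benzene ring leads to an indazole, which carries a piperidine ring capped by a urea. Around C11-C10 of compound Q, C9 bears a methylene carbon, C14 bears a hydrogen, C12 bears a methyl group and N13 is bare. At the saddle point C9 of compound Q faces N13 and C14 faces C12. The twist of one ring against the other of compound Q is about 70° in the form it leaves, 2° at the saddle point and about 65° in the form it reaches. Where C9 of compound Q passes N13, H15···N13 closes to 2.27 Å at the saddle.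

Last is compound R, `N[C@H:22]([c:16]1cc(c[cH:20][c:18]1-[n:17]1[c:21](CN(C)C)nn[c:24]1[CH3:19])Cl)c1ccccc1Cl`. Its axis N17-C18 joins a triazole ring to a benzene ring with a chlorine opposite the axis, C21 leads to a dimethylamino group, and C22 holds an amino group and a chlorophenyl ring. Next to the axis of compound R, C24 bears a methyl group, C21 bears a methylene carbon, C16 bears a branched alkyl carbon and C20 bears a hydrogen. In the flat form of compound R C24 lines up with C20, and C21 with C16. The angle between the two ring planes of compound R reads 3° in the transition state, against about 85° in the form it leaves and about 65° in the form it reaches. On the edge where C24 of compound R faces C20, the closest contact at the transition state is H19···H20 at 1.86 Å. A turn about C16-C22 of compound R comes with the motion.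

Now for the energies. Barriers start from the starting minimum, as gas-phase electronic energy. The first drawing gives a climb of 4.6 kcal/mol to the saddle point for compound P. The second gives a saddle point 12.9 kcal/mol above the start for compound Q, and the third gives a 28.6 kcal/mol barrier for compound R. Each barrier comes from one starting conformer only. Now set each end against its start. End minus start of compound P is 0.9 kcal/mol, too little to call one the lower. The end minus the start of compound Q is 0.2 kcal/mol, too little to call one the lower. The step of compound R ends 2.6 kcal/mol above its start. Each molecule has one located saddle point here, and more may exist. Keep the source in mind as well. The potential aims to copy ωB97M-V/def2-TZVPD. Look again at the three drawings, end to end. The molecules differ in more than the groups beside the axis. With those limits stated, here is the answer to your question. Ranked by rising barrier: compound P, compound Q, compound R.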